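The ethyl member is `CC(C)/[CH:2]=[S+:4]/[O-:5].CC/[CH:1]=[CH:9]/C>>CC[C@H:1]1[C@@H:2](C(C)C)[S:4][O:5][C@@H:9]1C`, and the trifluoromethoxy member is `CC(C)/[CH:2]=[S+:4]/[O-:5].C/[CH:9]=[CH:1]/OC(F)(F)F>>CC(C)[C@@H:2]1[S:4][O:5][C@@H:9](C)[C@@H:1]1OC(F)(F)F`. Each of the two reactions drawn here, read from left to right, is a 1,3-dipolar cycloaddition of a sulfine (a thiocarbonyl oxide) to an alkene. The sulfine is the same molecule in the ethyl member and in the trifluoromethoxy member. Its carbon C2 bears an isopropyl group and one hydrogen and is doubly bonded to S4; S4 carries a positive formal charge and is singly bonded to O5, which carries a negative one. The alkene partner has a methyl group on C9 in both reactions, with the two substituents drawn trans across the double bond. In both reactions C2-C1 forms, joining the sulfine carbon to the alkene carbon that bears the changed group, and O5-C9 forms, joining the sulfine oxygen to the methyl-bearing carbon. C2-S4 drops to a single bond, and C1-C9 drops to a single bond. No bond is drawn as breaking. The one group changed stands directly on C1, an atom that gains a bond: an ethyl group in the ethyl member, and a trifluoromethoxy group, attached through its oxygen, in the trifluoromethoxy member. Each product is a saturated five-membered ring running C1, C2, S4, O5, C9, with neutral sulfur and oxygen adjacent; C1, C2 and C9 are all drawn as stereocentres. No lower barrier is named where the two lie within 1.0 kcal/mol; the geometries come from B3LYP-D3(BJ)/def2-SVP for both levels; for either member a barrier is the height above the separated molecules; all barriers here are electronic energies in the gas phase. At B3LYP/def2-SVP the barrier is 19.2 kcal/mol for the ethyl member and 18.1 kcal/mol for the trifluoromethoxy member; the trifluoromethoxy member's is the lower by 1.1 kcal/mol. For the ethyl member the barrier at B3LYP-D3(BJ)/def2-SVP is 8.1 kcal/mol, for the trifluoromethoxy member it is 7.8 kcal/mol, a gap of 0.3 kcal/mol: too close to call. The ethyl member's barrier moves by -11.1 kcal/mol from B3LYP/def2-SVP to B3LYP-D3(BJ)/def2-SVP, the trifluoromethoxy member's by -10.3 kcal/mol; the trifluoromethoxy member's barrier less the ethyl member's makes a gap of -1.1 kcal/mol before the change and of -0.3 kcal/mol after, a move of 0.8 kcal/mol. For the 436 pairs counted in this class, which 356 reactions make up, a gap moves by 0.6 kcal/mol in the median where a barrier moves by 10.2 kcal/mol (sizes alone), and by 1.1 kcal/mol or less in eight pairs of ten; 280 of the pairs have a gap that is called at B3LYP/def2-SVP: at B3LYP-D3(BJ)/def2-SVP the order is kept in 250 of these, turned round in none and too close to call in 30; this pair is among those counted. If a further pair of this class is in question, the gap at B3LYP-D3(BJ)/def2-SVP is usually found within 1.1 kcal/mol of the gap at B3LYP/def2-SVP; the barriers themselves move at least twice as far: 10.2 kcal/mol in the median against 0.6 kcal/mol; what is counted is how the change of level carries through a pair, not the error of either level. The gap of this pair moves by 0.8 kcal/mol, which lies within the 1.1 kcal/mol of eight in ten; the pair's order, called at B3LYP/def2-SVP, comes too close to call at B3LYP-D3(BJ)/def2-SVP.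

How often such an estimate holds was counted on some computed cases of the class; for further cases it may hold less often.

Oxidised sulfur needs a larger basis than def2-SVP. With the geometries unchanged, a better level, ωB97M-V/def2-TZVP, gives barriers of 19.3 kcal/mol for the ethyl member and 19.4 kcal/mol for the trifluoromethoxy member.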